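Start with what hangs on the atoms that will react. In `c1coc(-[c:3]2[n:10][n:4][cH:6][n:2][n:11]2)n1` the six-membered ring holds four nitrogens and two carbons, C3 and C6. C3 carries the oxazole ring and C6 carries a hydrogen. The partner, `[CH:1]#[CH:8]`, has one hydrogen on each of C1 and C8. The step as drawn is `c1coc(-[c:3]2[n:10][n:4][cH:6][n:2][n:11]2)n1.[CH:1]#[CH:8]>>c1coc([C@@:3]23[N:10]=[N:4][C@@H:6]([N:2]=[N:11]2)[CH:1]=[CH:8]3)n1`.

The step drawn here, read from left to right, is a Diels-Alder reaction of an azine with an alkyne.

C6-C1 and C3-C8 are the two bonds that form. In the drawn product, C1 and C8 are joined by a double bond, and N2-N11 and N4-N10 are double bonds.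

The forecaster reasoned that the four ring nitrogens pull the empty frontier orbital of the ring down. It reasoned that the oxazole ring should pull that orbital down a little further. The forecaster judged acetylene a poor electron donor, and it expected a wider frontier gap than an electron-rich alkene would give. For the reaction energy, two strong new carbon-carbon bonds should outweigh the loss of one alkyne pi bond and of a weakly stabilised ring. The forecaster assumed that the bicyclic product would give some of that energy back.

To put numbers on this, unless the sentence names something else, read every energy as electronic energy at ωB97M-V/def2-TZVP on geometries from B3LYP-D3(BJ)/def2-SVP in the gas phase and every barrier as measured from the separated molecules. This step has a barrier that comes to 15.6 kcal/mol in electronic energy above the separated molecules at ωB97M-V/def2-TZVP//B3LYP-D3(BJ)/def2-SVP in the gas phase. The blind forecast of 22.0 kcal/mol for the barrier in electronic energy above the separated molecules at ωB97M-V/def2-TZVP//B3LYP-D3(BJ)/def2-SVP in the gas phase proved 6.4 kcal/mol too high.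

That figure is bare electronic energy, and other kinds of energy can be quoted for the same saddle point. Zero-point energy is the vibrational energy a molecule keeps even at absolute zero. With that term included, the step shows a barrier that comes to 16.8 kcal/mol in electronic energy with zero-point energy above the separated molecules at ωB97M-V/def2-TZVP//B3LYP-D3(BJ)/def2-SVP in the gas phase. Enthalpy brings a barrier that comes to 15.7 kcal/mol in enthalpy above the separated molecules at ωB97M-V/def2-TZVP//B3LYP-D3(BJ)/def2-SVP in the gas phase. Free energy comes next, with a barrier that comes to 26.6 kcal/mol in free energy (harmonic, 1 atm) above the separated molecules at ωB97M-V/def2-TZVP//B3LYP-D3(BJ)/def2-SVP in the gas phase. Treating the low modes differently leaves a barrier that comes to 27.2 kcal/mol in free energy (low modes after Grimme, 1 atm) above the separated molecules at ωB97M-V/def2-TZVP//B3LYP-D3(BJ)/def2-SVP in the gas phase. A change of standard state brings a barrier that comes to 24.7 kcal/mol in free energy (harmonic, 1 M) above the separated molecules at ωB97M-V/def2-TZVP//B3LYP-D3(BJ)/def2-SVP in the gas phase. The same standard state with the other low-mode treatment has a barrier that comes to 25.3 kcal/mol in free energy (low modes after Grimme, 1 M) above the separated molecules at ωB97M-V/def2-TZVP//B3LYP-D3(BJ)/def2-SVP in the gas phase.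

Now keep the geometries and change the method. The barrier in electronic energy above the separated molecules in the gas phase, always with the saddle point and the minima on both sides as optimised at B3LYP-D3(BJ)/def2-SVP, comes to 12.8 kcal/mol at B3LYP-D3(BJ)/def2-SVP, 9.5 kcal/mol at PBE0-D3(BJ)/def2-SVP, 11.6 kcal/mol at PBE0-D3(BJ)/def2-TZVP, 16.7 kcal/mol at ωB97X-D/6-311+G(d,p) and 15.6 kcal/mol at ωB97M-V/def2-TZVP. Taking the shifts one at a time, with B3LYP-D3(BJ)/def2-SVP as the reference, PBE0-D3(BJ)/def2-SVP//B3LYP-D3(BJ)/def2-SVP gives a barrier, counted from the separated molecules, that is 3.3 kcal/mol lower, in electronic energy in the gas phase. Next, with B3LYP-D3(BJ)/def2-SVP as the reference, PBE0-D3(BJ)/def2-TZVP//B3LYP-D3(BJ)/def2-SVP gives a barrier, counted from the separated molecules, that is 1.2 kcal/mol lower, in electronic energy in the gas phase. Finally, with B3LYP-D3(BJ)/def2-SVP as the reference, ωB97X-D/6-311+G(d,p)//B3LYP-D3(BJ)/def2-SVP gives a barrier, counted from the separated molecules, that is 3.9 kcal/mol higher, in electronic energy in the gas phase.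

Now for where the step leads. The path carries a -37.7 kcal/mol reaction energy in electronic energy between the minima at the two ends of the path at B3LYP-D3(BJ)/def2-SVP in the gas phase. The calculation also has a -39.6 kcal/mol reaction energy in electronic energy between the minima at the two ends of the path at ωB97M-V/def2-TZVP//B3LYP-D3(BJ)/def2-SVP in the gas phase. The two sides as separate molecules show a -43.7 kcal/mol reaction energy in electronic energy between the separate, relaxed molecules of the two sides at ωB97M-V/def2-TZVP//B3LYP-D3(BJ)/def2-SVP in the gas phase. The blind forecast of -33.0 kcal/mol for the reaction energy in electronic energy between the separate, relaxed molecules of the two sides at ωB97M-V/def2-TZVP//B3LYP-D3(BJ)/def2-SVP in the gas phase proved 10.7 kcal/mol too high.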